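Start with the ring of atoms in which the bonds change, as the reaction draws it: `Br[C:8]([CH:6]=[CH2:5])=[CH2:3].c1cc(C[CH:7]=[O:2])co1>>Br[C:8]1=[CH:6][CH2:5][C@@H:7](Cc2ccoc2)[O:2][CH2:3]1`. The atoms C3, C8, C6 and C5 come from `[CH2:5]=[CH:6][C:8](=[CH2:3])Br`, and C7 and O2 are the carbonyl group of `[O:2]=[CH:7]Cc1ccoc1`. At the transition state these reacting atoms form a ring of six atoms, and it is exo. The new bonds are C5-C7 and C3-O2. In the same step C7-O2 drops to a single bond, C5-C6 and C8-C3 each drop to a single bond, and C6-C8 rises to a double bond. The bromine stays on C8. The step drawn here, read from left to right, is a hetero-Diels-Alder reaction of a diene with a heterodienophile.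

What has to be known before anyone quotes a barrier for this saddle point? Which kind of energy is meant, and from which zero is it counted? The same saddle point carries several barriers, all correct. The setting, unless another is named: electronic energy, ωB97M-V/def2-TZVP//B3LYP-D3(BJ)/def2-SVP, the gas phase, with a barrier measured from the separated molecules. In that setting this saddle point has a barrier of 26.3 kcal/mol above the separated molecules, in electronic energy at ωB97M-V/def2-TZVP//B3LYP-D3(BJ)/def2-SVP in the gas phase.

Does the zero-point term matter? With it included, the step has a barrier of 28.5 kcal/mol above the separated molecules, in electronic energy with zero-point energy at ωB97M-V/def2-TZVP//B3LYP-D3(BJ)/def2-SVP in the gas phase. The enthalpy of activation is the heat content of the transition state minus that of the starting molecules, with their vibrational, rotational and translational energy included. For this step the calculation arrives at a barrier of 27.6 kcal/mol above the separated molecules, in enthalpy at ωB97M-V/def2-TZVP//B3LYP-D3(BJ)/def2-SVP in the gas phase. And what of free energy? The harmonic treatment brings a barrier of 41.9 kcal/mol above the separated molecules, in free energy (harmonic, 1 atm) at ωB97M-V/def2-TZVP//B3LYP-D3(BJ)/def2-SVP in the gas phase. How much hangs on the low modes? Their treatment after Grimme brings a barrier of 42.8 kcal/mol above the separated molecules, in free energy (low modes after Grimme, 1 atm) at ωB97M-V/def2-TZVP//B3LYP-D3(BJ)/def2-SVP in the gas phase. What does the standard state do? The molar one brings a barrier of 40.0 kcal/mol above the separated molecules, in free energy (harmonic, 1 M) at ωB97M-V/def2-TZVP//B3LYP-D3(BJ)/def2-SVP in the gas phase. With the low modes after Grimme, the molar figure is a barrier of 40.9 kcal/mol above the separated molecules, in free energy (low modes after Grimme, 1 M) at ωB97M-V/def2-TZVP//B3LYP-D3(BJ)/def2-SVP in the gas phase.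

From where, though, does the count begin? For two partners it can begin at the separated molecules or at the complex that they form. Counted from the complex of the two partners the barrier in electronic energy at B3LYP-D3(BJ)/def2-SVP in the gas phase is 4.5 kcal/mol higher than counted from the separated molecules. The depth of the complex is no sharp number here: in a double-zeta basis close partners borrow each other's basis functions, and that lowers both the complex and the transition state by a few kcal/mol against the separated molecules. Now let the complex itself serve as the zero. From it the electronic count comes to a barrier of 29.5 kcal/mol above the complex of the two partners, in electronic energy at ωB97M-V/def2-TZVP//B3LYP-D3(BJ)/def2-SVP in the gas phase. The free-energy count from the same complex comes to a barrier of 33.6 kcal/mol above the complex of the two partners, in free energy (harmonic, 1 M) at ωB97M-V/def2-TZVP//B3LYP-D3(BJ)/def2-SVP in the gas phase.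

Where does the step lead? The path shows a reaction energy of -24.1 kcal/mol between the minima at the two ends of the path, in electronic energy at B3LYP-D3(BJ)/def2-SVP in the gas phase. The step has a reaction energy of -25.7 kcal/mol between the minima at the two ends of the path, in electronic energy at ωB97M-V/def2-TZVP//B3LYP-D3(BJ)/def2-SVP in the gas phase.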